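What happens when this nitrile oxide meets this fluorinated ketone, and how high is the barrier of that step?

Let us take it slowly, beginning with the groups on and next to the reacting atoms. One molecule, `FC(F)(F)[C:1]#[N+:6][O-:4]`, carries a trifluoromethyl group on C1, and C1 is triple-bonded to N6. N6 bears a formal positive charge, and its other neighbour, O4, bears a formal negative charge. The other molecule, `FC(F)[C:3](C(F)(F)F)=[O:2]`, is a ketone: its carbonyl carbon C3 is double-bonded to O2 and carries a trifluoromethyl group and a difluoromethyl group. The whole reaction, as drawn, is `FC(F)(F)[C:1]#[N+:6][O-:4].FC(F)[C:3](C(F)(F)F)=[O:2]>>FC(F)[C@@:3]1(C(F)(F)F)[O:4][N:6]=[C:1](C(F)(F)F)[O:2]1`.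

The step drawn here, read from left to right, is a 1,3-dipolar cycloaddition of a nitrile oxide to a carbonyl group.

Now follow the atoms. The nitrile oxide offers C1 and O4 as its two ends, and the carbonyl group offers O2 and C3. C1 meets O2, and O4 meets C3, so two bonds form: C1-O2 and O4-C3. The reacting atoms form a ring of five atoms at the saddle point. C1-N6, drawn as a triple bond, drops to a double bond. O2-C3 drops to a single bond.

The product is a five-membered ring, running C3, O4, N6, C1, O2, and it carries no formal charges. C1 now bears its trifluoromethyl group, O2 and a double bond to N6. C3 now bears O2, O4 and both of its fluorinated groups, which makes four different substituents, and it is drawn as a stereocentre of one configuration.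

On geometries from B3LYP-D3(BJ)/def2-SVP throughout: electronic energies in the gas phase, with barriers from the separated molecules.

This step's barrier is 6.6 kcal/mol at B3LYP-D3(BJ)/def2-SVP and 8.4 kcal/mol at ωB97M-V/def2-TZVP: it moves by +1.8 kcal/mol.

Eight of ten of the 42 steps of its class computed alike show a move between +1.5 kcal/mol and +2.7 kcal/mol, with a median of +2.0 kcal/mol: this step lies inside that span.

In eight of ten or more of these steps the class's median, added to the barrier at B3LYP-D3(BJ)/def2-SVP, gave the barrier at ωB97M-V/def2-TZVP to within 0.7 kcal/mol: on a next step of the class computed alike allow for that much.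

For this step the sum is 8.6 kcal/mol and the barrier at ωB97M-V/def2-TZVP 8.4 kcal/mol: 0.2 kcal/mol apart, within the allowance; with nothing added the two barriers lie 1.8 kcal/mol apart; this step is itself among the 42 steps counted.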